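`O1C2[CH:7]([OH:6])[CH:9]12.O=[C:4]=[O:3]`

Let us draw the ring of atoms in which the bonds change: C9, C7, O6, H6, O3, C4, and back to C9. At the saddle point these reacting atoms form a ring of six. The partners are `O1C2[CH:7]([OH:6])[CH:9]12` and `O=[C:4]=[O:3]`, and the product is `O=[C:4]([OH:3])[CH:9]1OC1[CH:7]=[O:6]`.

We read the changes off the drawings. C9-C4 forms, and with it the carbon of the small partner is tied to the bicycle. C9-C7 breaks, so the carbocyclic part of the bicycle opens while the ring that holds the oxygen stays. O6-H6 breaks and O3-H6 forms: the hydroxyl hydrogen passes to an oxygen of the incoming molecule. C7-O6 rises to a double bond, which leaves an aldehyde at C7. C4-O3 drops to a single bond, which leaves a carboxylic acid at C4.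

The saddle point and the minima on both sides were optimised at B3LYP-D3(BJ)/def2-SVP; the other levels are single points on those geometries. What does a change of level do to the height of this saddle point? And how high is it at each level?

Before any energy we fix our convention: what follows is electronic energy at B3LYP-D3(BJ)/def2-SVP in the gas phase wherever nothing else is named, with each barrier counted from the separated molecules.

We take the shifts one level after another. For the one, in electronic energy in the gas phase, the change from B3LYP-D3(BJ)/def2-SVP to M06-2X/def2-TZVP//B3LYP-D3(BJ)/def2-SVP raises the barrier, counted from the separated molecules, by 6.6 kcal/mol. For the other, in electronic energy in the gas phase, the change from B3LYP-D3(BJ)/def2-SVP to ωB97M-V/def2-TZVP//B3LYP-D3(BJ)/def2-SVP raises the barrier, counted from the separated molecules, by 6.4 kcal/mol.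

Now the heights themselves, in the same order of levels: on the geometries optimised at B3LYP-D3(BJ)/def2-SVP, the saddle point's and those of the minima on both sides, the barrier in electronic energy above the separated molecules in the gas phase comes to 20.7 kcal/mol at B3LYP-D3(BJ)/def2-SVP, 27.3 kcal/mol at M06-2X/def2-TZVP and 27.1 kcal/mol at ωB97M-V/def2-TZVP.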